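`CCC(=O)CC[C:4](C)([CH3:2])[Se@@:9](C)=[O:1]>>CCC(=O)CC[C:4](C)=[CH2:2].C[Se:9][OH:1]`

`COCCC[C:4](C)([CH3:2])[Se@:9](C)=[O:1]>>COCCC[C:4](C)=[CH2:2].C[Se:9][OH:1]`

Read from left to right, both reactions drawn here are of one class: each is a selenoxide syn elimination.

The propanoyl member and the methoxymethyl member share one reacting core: a tertiary carbon, C4, bound to the selenium Se9 of a selenoxide, whose selenium also carries a methyl group and the oxygen O1. C4 further bears two methyl groups, one of them C2, and a carbon chain. In each reaction H2 passes from the methyl carbon C2 to O1. The bond H2-O1 forms, H2-C2 breaks, C4-Se9 breaks, Se9-O1 drops to a single bond, and C2-C4 rises to a double bond. The chain on C4 begins in both members with two methylene units. The one group that is changed stands at the end of these two units: the propanoyl member carries a propanoyl group there, a ketone carbonyl with an ethyl group on it, and the methoxymethyl member a methoxymethyl group, a methylene bound to the oxygen of a methoxy group. This group sits on no atom that gains or loses a bond and on no neighbour of such an atom; two methylene carbons lie between it and C4. Each member gives two products: an alkene with C2 as its terminal methylene, with C4 still bearing a methyl group and the chain, and a selenenic acid in which Se9 bears the methyl group and a hydroxyl group made of O1 and the former H2.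

A barrier means, for both members, the height above the reactant at its lowest located minimum; at 1.0 kcal/mol or less a gap counts as too close to call; the energies at both levels rest on the geometries optimised at B3LYP-D3(BJ)/def2-SVP; every barrier below is an electronic energy in the gas phase.

At B3LYP/def2-SVP the calculation gives 18.8 kcal/mol for the propanoyl member and 15.6 kcal/mol for the methoxymethyl member; between the two lies a gap of 3.2 kcal/mol, the methoxymethyl member being the lower.

The propanoyl member comes to a barrier of 18.9 kcal/mol at B3LYP-D3(BJ)/def2-SVP, the methoxymethyl member to one of 19.9 kcal/mol: the two lie 1.0 kcal/mol apart, too close to call.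

From B3LYP/def2-SVP to B3LYP-D3(BJ)/def2-SVP the propanoyl member's barrier moves by +0.1 kcal/mol and the methoxymethyl member's by +4.3 kcal/mol; with its sign, as the methoxymethyl member's barrier less the propanoyl member's, the gap reads -3.2 kcal/mol and then +1.0 kcal/mol: a move of 4.2 kcal/mol.

With 76 pairs of 74 reactions of this class counted, by size, the median move is 1.0 kcal/mol for a barrier and 0.6 kcal/mol for a gap, and eight gaps of ten move by 1.3 kcal/mol or less; where the gap is called at B3LYP/def2-SVP, in 47 pairs, the order holds at B3LYP-D3(BJ)/def2-SVP in 39, turns in 2 and is too close to call in 6; the class's count takes in this pair too.

Should a further pair of this class come up, what the gap is at B3LYP/def2-SVP serves as the estimate at B3LYP-D3(BJ)/def2-SVP, and eight of ten stay within 1.3 kcal/mol of that; a single barrier moves further, though by less than twice as much: 1.0 kcal/mol in the median against 0.6 kcal/mol; what is counted is what the change of level does to a pair's gap, not the error of either level.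

With 4.2 kcal/mol, the move of this pair's gap lies beyond the allowance of 1.3 kcal/mol; the pair's order, called at B3LYP/def2-SVP, comes too close to call at B3LYP-D3(BJ)/def2-SVP.

How often such an estimate holds was counted on some computed cases of the class; for further cases it may hold less often.

Outside that comparison, on the same geometries, the more reliable ωB97M-V/def2-TZVP gives barriers of 27.7 kcal/mol for the propanoyl member and 25.7 kcal/mol for the methoxymethyl member. By those values the methoxymethyl member has the lower barrier.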